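The forecaster thought first of a rearrangement in which six atoms change partners in one ring. The structures allow that reading. In `C[C:4]([O:7][C@@H:9](C1CCC1)[CH:5]=[CH2:8])=[CH2:3]` the oxygen O7 joins the carbon C4, which carries a methyl group and the methylene end C3, to the carbon C9, which carries a cyclobutyl ring and the vinyl group made of C5 and C8. In `C[C:4](=[O:7])[CH2:3][CH2:8]/[CH:5]=[CH:9]\C1CCC1` the oxygen belongs to a ketone, and a chain runs from C4 over C3 and C8 to C5. C3-C8 forms and O7-C9 breaks. C4-O7 rises to a double bond and C9-C5 rises to a double bond. C3-C4 drops to a single bond and C5-C8 drops to a single bond.

How long would the two bonds be at the saddle point? The forecaster reasoned that the cyclobutyl group would steady a partial positive character growing on C9. It expected the cleavage at oxygen to run ahead of the joining of the two carbon ends for that reason. The forecaster pictured a breaking bond already stretched, and it expected the new bond to be long still.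

Where on the way from reactant to product would the saddle point lie? The forecaster reasoned that bond breaking would be advanced and that bond making would be only partial. It thought the step should release energy through the new carbonyl group. Weighing the stretch at oxygen against that, the forecaster judged the transition state to be central.

How high would the barrier be? The forecaster assumed a usual value for simple ethers of this kind as its base. It expected the methyl group on C4 to change almost nothing. It reasoned that the alkyl group on C9 would take a little off the barrier, and it expected the axial place of the cyclobutyl group in the chair to add about as much again. The forecaster concluded that the base value should stand.

Now the optimised structure. The reacting atoms form a ring of six atoms in a chair shape, and the saddle point has a single imaginary frequency of 405i cm-1. As to the course of the path, the path has a single stage.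

The new carbon-carbon bond comes next. The geometry has C3-C8 measuring 2.38 Å at the transition state, to be set beside C3-C8 measuring 1.55 Å at the product end of the path. The blind forecast of 2.25 Å for C3-C8 at the transition state came out 0.13 Å too short, which counts as a hit.

Then the bond at oxygen. It starts with O7-C9 measuring 1.43 Å at the reactant end of the path, and the saddle point shows O7-C9 measuring 1.94 Å at the transition state. On this distance, the forecast of 1.97 Å for O7-C9 came out 0.03 Å too long, which counts as a hit.

How far have the bonds come? Throughout, bond orders are Wiberg bond orders in the IAO basis and charges are IAO charges, at B3LYP-D3(BJ)/def2-SVP. The analysis assigns a bond order of 0.30 for C3-C8 at the transition state and a bond order of 0.42 for O7-C9. In terms of progress, C3-C8 has made 30% of its change in bond order, and O7-C9 has made 55% of its change in bond order. At the transition state, C3-C8 is less advanced than O7-C9. Across the pair, the two forming and breaking bonds have made 42% of their change in bond order on average at the transition state. Regarding the place of the saddle point, the blind forecast that the transition state would be central holds: this is a central transition state.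

The energies remain. For these, the level is ωB97M-V/def2-TZVP//B3LYP-D3(BJ)/def2-SVP in the gas phase and the energies are given in electronic energy, unless something else is named; a barrier is counted from the reactant at its lowest located minimum. The step ends with a reaction energy of -19.4 kcal/mol in electronic energy between the separate, relaxed molecules of the two sides at ωB97M-V/def2-TZVP//B3LYP-D3(BJ)/def2-SVP in the gas phase. The climb to the chair comes out as a 33.1 kcal/mol barrier in electronic energy above the reactant at its lowest located minimum at ωB97M-V/def2-TZVP//B3LYP-D3(BJ)/def2-SVP in the gas phase. For that height, the blind forecast of 28.0 kcal/mol for the barrier in electronic energy above the reactant at its lowest located minimum at ωB97M-V/def2-TZVP//B3LYP-D3(BJ)/def2-SVP in the gas phase came out 5.1 kcal/mol too low.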